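`COc1ccc([CH:4]=[N+:5]=[N-:2])cc1.FC[C:1]#[CH:7]`

You have two bonds to make here, C4-C1 and N2-C7, and you can read them straight off the reaction: `COc1ccc([CH:4]=[N+:5]=[N-:2])cc1.FC[C:1]#[CH:7]>>COc1ccc([C@H:4]2[N:5]=[N:2][CH:7]=[C:1]2CF)cc1`. As drawn, from left to right, this step is a 1,3-dipolar cycloaddition of a diazo compound to an alkyne. What do you have on the left? The diazo compound is `COc1ccc([CH:4]=[N+:5]=[N-:2])cc1`, and its chain runs C4, N5, N2, with a formal positive charge on N5 and a formal negative charge on N2. What does C4 carry? It has one hydrogen and an aromatic ring, and that ring bears a methoxy group para to the point where C4 is attached. The alkyne is `FC[C:1]#[CH:7]`, with C1 and C7 joined by a triple bond. What sits at those two carbons? C7 is the terminal carbon and carries one hydrogen, while C1 carries the fluoromethyl group. Now look at the right-hand side, `COc1ccc([C@H:4]2[N:5]=[N:2][CH:7]=[C:1]2CF)cc1`. The product holds a ring of five atoms. What happens to the bonds you already have? C4-N5 is double on the left and drops to a single bond. C1-C7 is triple on the left and double on the right. No bond breaks as drawn. And the formal charges on N5 and N2? You will find neither of them in the product. C4 is now a stereocentre, drawn as one enantiomer, with its hydrogen, the aromatic ring, N5 and C1 around it. Every barrier here is an electronic energy at B3LYP-D3(BJ)/def2-SVP; a solvent model enters by single points alone, on the geometries optimised in the gas phase; a barrier is counted from the separated molecules. The barrier of this step is 10.0 kcal/mol in the gas phase, 10.6 kcal/mol in a conductor-like polarizable continuum model of toluene; the shift with the change of medium is +0.6 kcal/mol. With 739 steps of this class counted, the shifts centre on a median of +1.0 kcal/mol, with eight of ten inside +0.1 kcal/mol to +1.7 kcal/mol; this step, itself counted, lies within that span. With a further step of the class in view, its barrier in the gas phase plus 1.0 kcal/mol stands for the one in the conductor-like model of toluene, the margin being 0.9 kcal/mol (so far does the span reach from its median); the margin is on the shift alone, not on how true the continuum model is; more than half of the median shift is margin here (0.9 kcal/mol of 1.0 kcal/mol): the direction carries to a further step, the size much less so. Carried out on this step, the rule gives 10.0 kcal/mol plus 1.0 kcal/mol, that is 11.0 kcal/mol; computed in the conductor-like model of toluene, the barrier is 10.6 kcal/mol; the gap, 0.4 kcal/mol, lies inside the margin; without the 1.0 kcal/mol of the rule the gap is 0.6 kcal/mol.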